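Start with the groups at the reacting atoms, read straight off `[CH:3]#[N+:1][CH2-:2].COC(=O)[C:9](CO)=[CH2:4]>>COC(=O)[C@@:9]1(CO)[CH:3]=[N:1][CH2:2][CH2:4]1`. The first molecule, `[CH:3]#[N+:1][CH2-:2]`, is a chain of three heavy atoms running C3, N1, C2. C3 is the end of a triple bond to N1 and carries one hydrogen and nothing else. C2 is a methylene end with the formal minus charge, and N1 in the middle has the formal plus charge. No substituent sits on that chain: just hydrogens at both ends. The other molecule, `[CH2:4]=[C:9](CO)C(=O)OC`, is where the groups are. C9 is the substituted alkene carbon: it carries a methyl ester group, attached through the carbonyl carbon, and a hydroxymethyl group, attached through its methylene carbon. C4 is the other end of the double bond, a bare methylene with two hydrogens. So one alkene carbon bears both groups and the other bears none. Next to C9 stand the ester carbonyl and, one carbon out, the hydroxyl oxygen.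

As drawn, from left to right, this step is a 1,3-dipolar cycloaddition of a nitrile ylide to an alkene.

Now the bookkeeping. Two bonds form. C3-C9 forms, joining the hydrogen-bearing end of the chain to the substituted alkene carbon. C2-C4 forms, joining the methylene end of the chain to the methylene end of the alkene. C9-C4 drops to a single bond. Nothing breaks outright: no atom leaves, and every atom of both molecules ends up in `COC(=O)[C@@:9]1(CO)[CH:3]=[N:1][CH2:2][CH2:4]1`. Going round the product ring from C9, the atoms are C3, N1, C2, C4 and back to C9, a five-membered ring of four carbons and one nitrogen. The triple bond at N1 is drawn as a double bond in the ring, with C3 still holding its one hydrogen. The formal charges at N1 and C2 are gone: the product is drawn neutral, with C2 and C4 as two adjacent methylenes. C9 ends up as a ring carbon with four carbon neighbours: C3, C4, the ester carbon and the hydroxymethyl carbon. It has no hydrogen, and the drawing gives it a defined configuration. The ester and the hydroxymethyl group themselves are untouched, both still on C9, and their own atoms take part in none of the bond changes drawn.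

At B3LYP-D3(BJ)/def2-SVP in the gas phase: electronic energies, counted from the complex of the two partners; a bond's progress is the share made of its change in Wiberg bond order between the path's two ends. The barrier comes to 4.4 kcal/mol, the reaction energy to -63.0 kcal/mol. At the saddle point C3-C9 measures 2.49 Å (bond order 0.16) and C2-C4 measures 2.44 Å (bond order 0.26). At the saddle point the two forming bonds have come 20% of their way on the mean; its class, 166 steps computed alike, has a median of 23%, with eight of ten from 17% to 27%: this step lies inside that span. Of these steps the half with a reaction energy of -61.9 kcal/mol or under has its saddle points at a median of 22%, the other half at 24%: in this class the bonds have come less far at the saddle points of the more downhill steps; this step is of the more downhill half. Beside two other classes computed alike, from the most downhill on, each with its median reaction energy and the median of how far the bonds have come at its saddle points: this step's own class, 166 steps: -61.9 kcal/mol, 23%; 32 steps of the kind a cycloreversion of a primary ozonide to a carbonyl oxide and a carbonyl compound: -10.1 kcal/mol, 54%; 32 steps of the kind a [2+2] cycloreversion of a cyclobutanone to a ketene and an alkene: +22.7 kcal/mol, 52%. A next step of this step's class has 6 points to allow for around the class's median: eight of ten or more of its steps keep within that; less far the more downhill that next step is. For steps of this kind the more reliable ωB97M-V/def2-TZVP puts the reaction energy about 8 kcal/mol lower than B3LYP-D3(BJ)/def2-SVP does, which would make it about -71 kcal/mol for this step. At ωB97M-V/def2-TZVP the median reaction energy for this step's class would be about -70 kcal/mol in place of -61.9 kcal/mol.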